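`C/[N:2]=[N+:7](\C)[N-:8]C(=O)CC#N.N#CC[C:4]#[CH:3]`

When the group on C4 of the alkyne is changed, what happens to the barrier of the ring closure, and what else changes from member to member along with it?

Let us start at that one position, C4. Four groups are tried there: cyanomethyl in `C#CCC#N`, trifluoromethyl in `C#CC(F)(F)F`, methyl in `C#CC` and difluoromethyl in `C#CC(F)F`. The other reactant stays the same throughout: `C/[N:2]=[N+:7](\C)[N-:8]C(=O)CC#N`, a chain of three nitrogens with the formal positive charge on N7 and the formal negative charge on N8, and with the carbonyl group attached to N8.

Now look at what all four members share, taking the cyanomethyl member as the example: `C/[N:2]=[N+:7](\C)[N-:8]C(=O)CC#N.N#CC[C:4]#[CH:3]>>C[N:2]1[N:7](C)[N:8](C(=O)CC#N)[C:4](CC#N)=[CH:3]1`. Two bonds form, N2-C3 and N8-C4. N2-N7, a double bond as drawn, drops to a single bond, and C3-C4 goes from a triple bond to a double bond. At the transition state the reacting atoms N2, N7, N8, C4 and C3 form a ring of five atoms, and that holds in every member.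

What differs? Read it off the drawings. C3 bears a hydrogen in all four, and the nitrogen chain is identical. The change sits on C4 alone, directly on the alkyne carbon that takes up N8. Two of the groups carry fluorine on the carbon attached to C4: difluoromethyl has two fluorine atoms there and trifluoromethyl has three. The other two carry none: methyl is a plain carbon with three hydrogens, and cyanomethyl places a methylene between C4 and the cyano group.

So, how high is the climb to the transition state in each member? For all the energies from here on, barriers are counted from the separated molecules; unless something else is named they are given in electronic energy, in the gas phase, at ωB97M-V/def2-TZVP//B3LYP-D3(BJ)/def2-SVP. For these four alkynes, in rising order of the barrier in electronic energy above the separated molecules at ωB97M-V/def2-TZVP//B3LYP-D3(BJ)/def2-SVP in the gas phase: the difluoromethyl member, 7.8 kcal/mol, and the cyanomethyl member, 8.2 kcal/mol, about the same; the trifluoromethyl member, 10.4 kcal/mol; the methyl member, 12.1 kcal/mol.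

Next, take the whole reaction, from the separate reactants to the closed ring. In rising order of the reaction energy in electronic energy between the separate, relaxed molecules of the two sides at ωB97M-V/def2-TZVP//B3LYP-D3(BJ)/def2-SVP in the gas phase: the difluoromethyl member, -64.9 kcal/mol, and the cyanomethyl member, -64.3 kcal/mol, about the same; the trifluoromethyl member, -62.8 kcal/mol; the methyl member, -60.6 kcal/mol.

Does the reaction energy go along with the barrier here?

Among the four members, in every pair that differs in both, the lower barrier in electronic energy above the separated molecules at ωB97M-V/def2-TZVP//B3LYP-D3(BJ)/def2-SVP in the gas phase goes with the lower reaction energy between the separate, relaxed molecules of the two sides.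

Let us turn now to the geometry of the saddle point. Take the bond from N8 to C4 across the series: in rising order of the length of N8-C4 at the transition state: the cyanomethyl member, 2.19 Å, and the difluoromethyl member, 2.21 Å, and the trifluoromethyl member, 2.22 Å, about the same; the methyl member, 2.26 Å. And how do the two new bonds stand within one member? N2-C3 at the transition state of the methyl member, 2.05 Å, is shorter than N8-C4, 2.26 Å, and N2-C3 at the transition state of the cyanomethyl member, 2.06 Å, is shorter than N8-C4, 2.19 Å. For the two fluorinated groups, N8-C4 at the transition state of the trifluoromethyl member, 2.22 Å, is longer than N2-C3, 2.10 Å, and N8-C4 at the transition state of the difluoromethyl member, 2.21 Å, is longer than N2-C3, 2.07 Å.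

Distances are one measure, and bond orders are the other; here bond orders are Wiberg bond orders in the IAO basis, at B3LYP-D3(BJ)/def2-SVP. How far has the reaction come at the saddle point? The transition state is early in all four members. In numbers, on average the two forming bonds stand at 32% of their change in bond order at the transition state of the cyanomethyl member, and on average the two forming bonds stand at 28% of their change in bond order at the transition state of the trifluoromethyl member. For the remaining two groups, on average the two forming bonds stand at 31% of their change in bond order at the transition state of the methyl member, and on average the two forming bonds stand at 30% of their change in bond order at the transition state of the difluoromethyl member.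

Finally, how evenly do the two new bonds develop? Among the fluorinated groups, at the transition state of the trifluoromethyl member, N2-C3 and N8-C4 are about equally far along, and N2-C3 and N8-C4 are about equally far along at the transition state of the difluoromethyl member. Over all four members, in rising order of the synchronicity at the transition state: the methyl member, 0.86; the cyanomethyl member, 0.92, and the difluoromethyl member, 0.92, and the trifluoromethyl member, 0.94, about the same.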